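Note to self, the step as drawn: `CN(C)C(=O)[C:3]1=[CH:6][C@@H:1]2[CH:9]=[C:8](C)[C@H:4]1[O:7][C:10]2=O>>CN(C)C(=O)[c:3]1[cH:4][c:8](C)[cH:9][cH:1][cH:6]1.O=[C:10]=[O:7]`.

On seeing the bicyclic reactant the forecaster thought that the bridge bonds C1-C10 and C4-O7 would break together, with the carbon ring becoming aromatic and the bridge leaving as carbon dioxide. As drawn, from left to right, this step is a retro-Diels-Alder loss of carbon dioxide from the bicyclic adduct of a 2-pyrone and an alkyne.

Read off the drawing first. The six-membered carbon ring runs C3, C6, C1, C9, C8, C4 and back to C3. It holds two drawn double bonds, C6-C3 and C9-C8. The dimethylamide group sits on C3 and the methyl group on C8. C1 and C4 are the two bridgehead carbons, each with one hydrogen. The bridge between them is C10 and O7: C10 is bonded to C1, O7 is bonded to C4, and C10 also carries a carbonyl oxygen. C10 and O7 are joined to each other, so losing C1-C10 and C4-O7 frees one molecule of carbon dioxide and leaves an aromatic ring.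

The forecaster expected a very large driving force, with the aromatic ring and the small stable gas both gained. It reasoned that so strongly exergonic a fragmentation should have an early transition state, close to the reactant. It concluded that both breaking bonds should be stretched only moderately. The forecaster judged C4-O7 to be the weaker and more polarizable bond. It thought that the oxygen and the electron-rich alkene bearing the methyl group should stabilize the charge developing there. It argued that C1-C10 should get less push from the electron-poor alkene bearing the amide group. C4-O7 should therefore end up somewhat longer than C1-C10 at the transition state, though both should stay short of broken. The forecaster reasoned that the forming aromatic ring should already be partly felt at the transition state and that the loss of carbon dioxide should therefore come easily. It thought the methyl group would speed the step a little, and it thought the amide group would slow it slightly.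

Now the calculation. By bond order is meant the Wiberg bond order in the IAO basis, by charge the IAO charge, at B3LYP-D3(BJ)/def2-SVP. The transition state found in the calculation has a single imaginary frequency of 558i cm-1. Of the stretching of the two breaking bonds in the imaginary mode, C4-O7 makes up 58%.

Start at the bridge: the optimised structures have C1-C10 at 1.55 Å at the reactant end of the path and C1-C10 at 1.73 Å at the transition state. The forecast of 2.08 Å for C1-C10 came out 0.35 Å too long. At the oxygen end of the bridge the path starts from C4-O7 at 1.46 Å at the reactant end of the path and reaches C4-O7 at 1.94 Å at the transition state. The forecast of 2.20 Å for C4-O7 came out 0.26 Å too long.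

Next, the ring and the leaving bridge at that same point: the two drawn double bonds carry a bond order of 1.65 for C6-C3 and a bond order of 1.69 for C9-C8. The bridge itself has a bond order of 1.38 for O7-C10.

How far have the two breaking bonds come? C1-C10 stands at 27% of its change in bond order, and C4-O7 stands at 50% of its change in bond order. On average the two breaking bonds stand at 38% of their change in bond order. The blind forecast that the transition state would be early holds: this is an early transition state.

Last come the energies. Barriers are counted from the reactant at its lowest located minimum; unless something else is named they are given in free energy (low modes after Grimme, 1 M), in the gas phase, at ωB97M-V/def2-TZVP//B3LYP-D3(BJ)/def2-SVP. Over the whole step the calculation has a reaction energy of -53.1 kcal/mol in free energy (low modes after Grimme, 1 M) between the separate, relaxed molecules of the two sides at ωB97M-V/def2-TZVP//B3LYP-D3(BJ)/def2-SVP in the gas phase. Then the climb itself: the computed profile arrives at an 18.8 kcal/mol barrier in free energy (low modes after Grimme, 1 M) above the reactant at its lowest located minimum at ωB97M-V/def2-TZVP//B3LYP-D3(BJ)/def2-SVP in the gas phase. The blind forecast of 21.0 kcal/mol for the barrier in free energy (low modes after Grimme, 1 M) above the reactant at its lowest located minimum at ωB97M-V/def2-TZVP//B3LYP-D3(BJ)/def2-SVP in the gas phase came out 2.2 kcal/mol too high.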